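Look at this step on the board: `c1(CN(C(C)C)[C:2](=[O:1])[O:9][C:7](C)(C)[CH3:5])ccc(cc1)[C@H]1C[C@H](SC2=C(C(O)=O)N3C(=O)[C@@H]([C@H]3[C@H]2C)[C@H](O)C)CN1>>C1[C@H](C[C@@H](N1)c1ccc(CN(C(C)C)[C:2](=[O:9])[OH:1])cc1)SC1[C@H](C)[C@H]2N(C(=O)[C@@H]2[C@@H](C)O)C=1C(O)=O.C[C:7](=[CH2:5])C`. Start with what sits on the reacting atoms. C2 is a carbonyl carbon: it holds O1 by a double bond, O9 by a single bond, and a nitrogen that carries an isopropyl group. O9 links C2 to C7. C7 bears two methyl groups and C5, and C5 is a methyl carbon too, with H5 as one of its hydrogens. None of the named atoms lies in the rings of the molecule.

The drawing shows a loss of isobutene from a tert-butyl carbamate.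

So what has to change? O1-H5 forms, O9-C7 breaks and C5-H5 breaks. Between the two sides, C2-O1 drops to a single bond, C2-O9 turns into a double bond, and C7-C5 turns into a double bond.

Take the two bonds that break. In the reactant you see an O9-C7 distance of 1.46 Å at the path's start and a C5-H5 distance of 1.09 Å at the start of the path. And at the transition state, how long are those two bonds and the new one? The computed structure has O1-H5 of length 1.36 Å and O9-C7 at 2.12 Å and C5-H5 at 1.27 Å in the transition state. What about the new bond in the product? There you read an O1-H5 distance of 0.98 Å at the product end.

Now for the bond orders. The bond orders are Wiberg values, from GFN2-xTB. What do the same three bonds look like in those terms? You find a bond order of 0.31 for O1-H5 in the transition state, a bond order of 0.25 for O9-C7 and a bond order of 0.52 for C5-H5. Next, look at the two carbon-oxygen bonds on C2 and the bond between C7 and C5: you find a bond order of 1.32 for C2-O1, a bond order of 1.39 for C2-O9 and a bond order of 1.36 for C7-C5.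

What is the barrier, and where does the step end? The zero is the reactant-side minimum, in gas-phase electronic energy. Behind both energies and geometries stands the neural network potential OrbMol v2. The potential was built to copy ωB97M-V with def2-TZVPD. Each electronic energy includes a correction from a small network taught on related steps at the potential's target DFT level. The computation yields an activation barrier of 42.6 kcal/mol. For the step as a whole it finds a 10.9 kcal/mol reaction energy, between the two end minima, with the products still together as one complex. The path was followed from a single starting conformer. Electronic energies contain no zero-point energy, while a hydrogen moves in this step.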